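`C[Si](C)(C)[CH:4]=[N+:9]=[N-:2].N#CC[C:3]#[CH:7]`

Look at the ring of five atoms in which the bonds change: C4, N9, N2, C7 and C3. Here is the reaction as drawn, with those labels on it: `C[Si](C)(C)[CH:4]=[N+:9]=[N-:2].N#CC[C:3]#[CH:7]>>C[Si](C)(C)[C@@H:4]1[N:9]=[N:2][CH:7]=[C:3]1CC#N`. The step drawn here, read from left to right, is a 1,3-dipolar cycloaddition of a diazo compound to an alkyne.

Take the diazo compound. C4 carries a hydrogen and the trimethylsilyl group, and it is doubly bonded to N9, the central nitrogen, which bears the formal positive charge. N2 is the terminal nitrogen and bears the formal negative charge. Now take the alkyne. C7 is its terminal carbon and carries a hydrogen. C3 carries the methylene group that leads on to the cyano group, and C3-C7 is a triple bond. That cyano group stands outside the ring throughout.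

Read the product and you can see what has to change. Two bonds form: C4-C3 and N2-C7. Each end of the diazo unit goes to one end of the alkyne, so a ring closes. C4-N9 drops to a single bond, and C3-C7 is a double bond in the ring. The formal charges on N9 and N2 are gone. In that ring, the carbon with the trimethylsilyl group stands next to the carbon with the methylene group, and C4 keeps its hydrogen, as C7 keeps its own.

You now need two conventions to walk the path. Unless something else is named, barriers are counted from the complex of the two partners and given in electronic energy, in the gas phase, at B3LYP-D3(BJ)/def2-SVP. The bond orders are of Wiberg's kind, in the IAO basis and the charges are IAO charges.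

Watch the pairs C4, C3 and N2, C7. At 24% of the stretch of the path in which the bonds change, the electronic energy at B3LYP-D3(BJ)/def2-SVP in the gas phase is 16.7 kcal/mol above the complex of the two partners, with C4-C3 at 2.37 Å (bond order 0.21), N2-C7 at 2.33 Å (0.20).

Where does the transition state lie on this path? 32% of the stretch of the path in which the bonds change lies before the transition state. And how high is it? The climb comes out as a barrier of 17.9 kcal/mol at B3LYP-D3(BJ)/def2-SVP in the gas phase, in electronic energy, above the complex of the two partners. Beside it stands a barrier of 20.4 kcal/mol at ωB97M-V/def2-TZVP//B3LYP-D3(BJ)/def2-SVP in the gas phase, in electronic energy, above the complex of the two partners.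

How far have the two forming bonds come at that saddle point? At the transition state the two forming bonds stand, on average, at 26% of their change in bond order; under 40% counts as early and over 60% as late, so it is early; the per cent of the stretch measures something else, the place on the way. The path runs in one stage.

Now turn again to C4, C3, N2 and C7. At 99% of the stretch of the path in which the bonds change, the electronic energy at B3LYP-D3(BJ)/def2-SVP in the gas phase is 44.5 kcal/mol below the complex of the two partners, with C4-C3 at 1.51 Å (bond order 1.05), N2-C7 at 1.48 Å (1.11). The point at 99% of that stretch is not the path's end: its energy stands 7.0 kcal/mol above the minimum at the product end of the path. The calculation gives a -51.5 kcal/mol reaction energy at B3LYP-D3(BJ)/def2-SVP in the gas phase, in electronic energy, between the minima at the two ends of the path.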